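`C[C:2](C)=[N+:5]=[N-:3].C[C:4](C)=[CH:7]C1CC1>>C[C:2]1(C)[N:5]=[N:3][C:4](C)(C)[CH:7]1C1CC1`

`C[C:2](C)=[N+:5]=[N-:3].COC[CH:7]=[C:4](C)C>>COC[CH:7]1[C:2](C)(C)[N:5]=[N:3][C:4]1(C)C`

The two reactions drawn here belong to one class: read from left to right, each is a 1,3-dipolar cycloaddition of a diazo compound to an alkene.

One group separates the cyclopropyl member from the methoxymethyl member: the substituent on C7. In the cyclopropyl member it is a three-membered carbon ring, joined to C7 through one ring carbon; in the methoxymethyl member it is a methylene joined to C7 and carrying an oxygen that bears a methyl group. The group sits on C7, an atom that gains a bond. Both reactions share the diazo partner: C2 carries two methyl groups and is double-bonded to N5, and N5, with a formal positive charge, is double-bonded to the terminal N3, with a formal negative charge. In the alkene partner, C4 carries two methyl groups and is double-bonded to C7, which bears one hydrogen and the varied group. Two bonds form, C2-C7 and N3-C4. C2-N5 drops to a single bond, and C7-C4 drops to a single bond. Each product is a five-membered ring of C2, N5, N3, C4 and C7, with a double bond between N5 and N3, two methyl groups on C2, two on C4, and the varied group on C7.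

A gap is called only where it is larger than 1.0 kcal/mol; the geometries come from the gas phase for both media; the numbers compared are electronic energies at B3LYP-D3(BJ)/def2-SVP; either member's barrier starts from the separated molecules. For the cyclopropyl member the barrier in the gas phase is 11.8 kcal/mol, for the methoxymethyl member it is 9.7 kcal/mol: the methoxymethyl member has the lower barrier, by 2.1 kcal/mol. In a conductor-like polarizable continuum model of acetonitrile the barrier is 13.1 kcal/mol for the cyclopropyl member and 11.8 kcal/mol for the methoxymethyl member: the two lie 1.3 kcal/mol apart, and the methoxymethyl member has the lower barrier. Set against the gas phase, the conductor-like model of acetonitrile moves the cyclopropyl member's barrier by +1.3 kcal/mol and the methoxymethyl member's by +2.1 kcal/mol; the gap, the methoxymethyl member's barrier less the cyclopropyl member's, goes from -2.1 kcal/mol to -1.3 kcal/mol: a move of 0.8 kcal/mol. Among 142 counted pairs that 162 reactions of the class form, a barrier's move has a median size of 0.8 kcal/mol, a gap's move one of 0.5 kcal/mol, and eight of ten gaps move by no more than 1.1 kcal/mol; where the gap is called in the gas phase, in 118 pairs, the order holds in the conductor-like model of acetonitrile in 112, turns in none and is too close to call in 6; this pair is one of those counted. If a further pair of this class is in question, what the gap is in the gas phase serves as the estimate in the conductor-like model of acetonitrile, and eight of ten stay within 1.1 kcal/mol of that; a single barrier moves further, though by less than twice as much: 0.8 kcal/mol in the median against 0.5 kcal/mol; these numbers are on the change of medium alone, not on how true the continuum model is. This pair's own move of the gap, 0.8 kcal/mol, lies within the 1.1 kcal/mol that covers eight cases of ten; the order of the two holds, with the methoxymethyl member the lower in the gas phase as in the conductor-like model of acetonitrile.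

How often such an estimate holds was counted on some computed cases of the class; for further cases it may hold less often.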